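`O=[c:7]1[o:6][c:9](-c2ccc(-c3c(F)c(F)c(F)c(F)c3F)s2)[n:4][s:2]1`

The starting heterocycle is a five-membered ring of S2, N4, C9, O6 and C7. C7 lies between S2 and O6 and carries a carbonyl oxygen outside the ring. C9 lies between O6 and N4 and bears a thiophene ring, attached through a carbon next to the thiophene sulfur. The other carbon next to that sulfur carries a pentafluorophenyl group. S2, N4 and O6 carry no substituent.

As drawn, the step reads `O=[c:7]1[o:6][c:9](-c2ccc(-c3c(F)c(F)c(F)c(F)c3F)s2)[n:4][s:2]1>>O=[C:7]=[O:6].Fc1c(F)c(F)c(-c2ccc([C:9]#[N+:4][S-:2])s2)c(F)c1F`. As drawn, from left to right, this step is a loss of carbon dioxide from a 1,3,4-oxathiazol-2-one to a nitrile sulfide.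

Two bonds break, C9-O6 and S2-C7. C7-O6 rises to a double bond, and C7 departs with O6 and the carbonyl oxygen as carbon dioxide. In the other product, C9, N4 and S2 form an open chain on the thiophene. It is drawn with a triple bond between C9 and N4, a formal positive charge on N4 and a formal negative charge on S2.

The saddle point and the minima on both sides of it were optimised at B3LYP-D3(BJ)/def2-SVP in the gas phase. Every other level discussed here is a single point on those structures. How high is the barrier of this step, what is its reaction energy, and how far do these numbers differ from level to level?

The level is B3LYP-D3(BJ)/def2-SVP in the gas phase and the energies are given in electronic energy, unless something else is named; a barrier is counted from the minimum at the reactant end of the path. For this step the calculation gives a barrier of 34.2 kcal/mol in electronic energy above the minimum at the reactant end of the path at B3LYP-D3(BJ)/def2-SVP in the gas phase. The same path carries a reaction energy in electronic energy between the minima at the two ends of the path at B3LYP-D3(BJ)/def2-SVP in the gas phase that comes to 7.7 kcal/mol.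

What part does the dispersion term play in the barrier? At B3LYP-D3(BJ)/def2-SVP, in electronic energy, the D3(BJ) dispersion term moves the barrier, counted from the minimum at the reactant end of the path, by 0.1 kcal/mol, which counts as about the same. With that term removed, the calculation yields a barrier of 34.3 kcal/mol in electronic energy above the minimum at the reactant end of the path at B3LYP/def2-SVP//B3LYP-D3(BJ)/def2-SVP in the gas phase. The corresponding figure for the two ends is a reaction energy in electronic energy between the minima at the two ends of the path at B3LYP/def2-SVP//B3LYP-D3(BJ)/def2-SVP in the gas phase that comes to 5.8 kcal/mol.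

A second functional on the same basis set comes next. It yields a barrier of 40.5 kcal/mol in electronic energy above the minimum at the reactant end of the path at PBE0-D3(BJ)/def2-SVP//B3LYP-D3(BJ)/def2-SVP in the gas phase. For the two ends it gives a reaction energy in electronic energy between the minima at the two ends of the path at PBE0-D3(BJ)/def2-SVP//B3LYP-D3(BJ)/def2-SVP in the gas phase that comes to 15.3 kcal/mol. Set against B3LYP-D3(BJ)/def2-SVP, PBE0-D3(BJ)/def2-SVP//B3LYP-D3(BJ)/def2-SVP raises the barrier, counted from the minimum at the reactant end of the path, by 6.3 kcal/mol, both in electronic energy in the gas phase.

Two further levels share one functional and differ in their basis sets. The first of them yields a barrier of 42.4 kcal/mol in electronic energy above the minimum at the reactant end of the path at M06-2X/6-31G(d)//B3LYP-D3(BJ)/def2-SVP in the gas phase, and the same single points give a reaction energy in electronic energy between the minima at the two ends of the path at M06-2X/6-31G(d)//B3LYP-D3(BJ)/def2-SVP in the gas phase that comes to 15.1 kcal/mol. Set against B3LYP-D3(BJ)/def2-SVP, M06-2X/6-31G(d)//B3LYP-D3(BJ)/def2-SVP raises the barrier, counted from the minimum at the reactant end of the path, by 8.2 kcal/mol, both in electronic energy in the gas phase.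

The second basis set yields a barrier of 39.4 kcal/mol in electronic energy above the minimum at the reactant end of the path at M06-2X/6-311+G(d,p)//B3LYP-D3(BJ)/def2-SVP in the gas phase. For the two ends it gives a reaction energy in electronic energy between the minima at the two ends of the path at M06-2X/6-311+G(d,p)//B3LYP-D3(BJ)/def2-SVP in the gas phase that comes to 11.0 kcal/mol. Set against B3LYP-D3(BJ)/def2-SVP, M06-2X/6-311+G(d,p)//B3LYP-D3(BJ)/def2-SVP raises the barrier, counted from the minimum at the reactant end of the path, by 5.2 kcal/mol, both in electronic energy in the gas phase.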